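Consider the fragmentation `O=[C:2](O)[C:6](O)(O)[CH2:5][OH:4]>>O[C:6](O)=[CH2:5].O=[C:2](O)[OH:4]`. How high is the barrier above the reactant, and where does the transition state lie between the two sides? The answer is wanted in the following convention.

Bond orders (Wiberg, IAO basis) and IAO charges are ours, at B3LYP-D3(BJ)/def2-SVP on the geometries of the RGD1 data set. The saddle point and the energies are that set's own: electronic energies at B3LYP-D3/TZVP in the gas phase, each side as the set optimised it, each molecule on its own. The set assigned the saddle point to this reaction with a trained classifier, and it reports no path followed from it at a DFT level.

Which bonds change? In the reactant `O=[C:2](O)[C:6](O)(O)[CH2:5][OH:4]`, the carboxyl carbon C2 is bonded to C6, which bears two hydroxyl groups. C6 is bonded to the methylene carbon C5, and C5 bears the hydroxyl oxygen O4. In the products, O4 sits on C2. So C2-O4 forms, while C6-C2 breaks and C5-O4 breaks. C6-C5 rises to a double bond. The products are `C=C(O)O` and `O=C(O)O`.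

What kind of transition state is this? The reacting atoms C2, C6, C5 and O4 form a ring of four atoms.

How high should the barrier be? The forecaster reasoned that orbital overlap in so small a ring would be poor, and that this should push the barrier up. It reasoned that C2 would act as an electrophile toward O4, and that the hydroxyl groups on C6 would ease the carbon-carbon cleavage. The forecaster expected these features to soften the cost.

For this case the calculation gives a barrier above the reactant that comes to 66.9 kcal/mol. On the barrier: the blind forecast of 50.0 kcal/mol for the barrier lies 16.9 kcal/mol under the calculated value.

What of the two sides? The calculation gives a reaction energy that comes to 22.0 kcal/mol. The way back has a reverse barrier of 45.0 kcal/mol above the separate products.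

How long are the changing bonds at the saddle point? The forecaster expected the new bond to be at an early-to-mid stage, and it expected the breaking carbon-oxygen bond to be fairly advanced and slightly the longer of the two.

The saddle point shows 1.54 Å for C2-O4 and 1.80 Å for C6-C2 and 1.99 Å for C5-O4 at the transition state. On the forming bond: the forecast of 1.95 Å for C2-O4 is 0.41 Å longer than the calculated value. On the breaking carbon-oxygen bond: the forecast of 2.05 Å for C5-O4 is 0.06 Å longer than the calculated value and counts as a hit.

How far has each bond come? In bond order, C2-O4 has made 65% of its change in bond order, C5-O4 has made 64% of its change in bond order, and C6-C2 has made 40% of its change in bond order. Across the ring, the three forming and breaking bonds have made 56% of their change in bond order on average.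

The answer: a barrier of 66.9 kcal/mol above the reactant at B3LYP-D3/TZVP; a central transition state.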